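`Brc1ccc([C:4]2=[CH:10][C@H:3]3[CH:2]=[CH:5][C@@H:8]2[CH2:7][CH2:9]3)cc1`

A bromophenyl group sits on C4, with its bromine para to the ring link. C4 is bonded to the bridgehead C8 and carries the double bond to C10, and C10 bears a hydrogen and is bonded to the second bridgehead, C3. C3 and C8 are also bonded to C2 and C5, which share a second double bond. The two bridgeheads are spanned as well by the two-carbon bridge of C7 and C9. The step as drawn is `Brc1ccc([C:4]2=[CH:10][C@H:3]3[CH:2]=[CH:5][C@@H:8]2[CH2:7][CH2:9]3)cc1>>Brc1ccc(-[c:4]2[cH:10][cH:3][cH:2][cH:5][cH:8]2)cc1.[CH2:7]=[CH2:9]`. As drawn, from left to right, this step is a retro-Diels-Alder loss of an alkene from a bicyclooctadiene to an arene. The bonds that break are C3-C9 and C8-C7, and the bridge leaves as `C=C`. The six-membered ring of C4, C10, C3, C2, C5 and C8 becomes a benzene ring that still carries the bromophenyl group.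

The forecaster reasoned that the new benzene ring should make the step strongly downhill, so the transition state should be early. The forecaster pictured C3-C9 and C8-C7 lengthening in one motion, and it expected a single stage with no intermediate. The forecaster reasoned that radical character at C3 could spread through C10 onto C4 and into the bromophenyl ring. Spin at C8 should gain less from that ring, so C3-C9 should change before C8-C7. The forecaster also assumed that the aryl group should trim the barrier.

For the energies along the path, the level is B3LYP-D3(BJ)/def2-SVP in the gas phase and the energies are given in electronic energy, unless something else is named; a barrier is counted from the minimum at the reactant end of the path. By bond order is meant the Wiberg bond order in the IAO basis. The bonds to watch are C3-C9 and C8-C7. At 3% of the stretch of the path in which the bonds change the electronic energy at B3LYP-D3(BJ)/def2-SVP in the gas phase is 6.9 kcal/mol above the minimum at the reactant end of the path, with C3-C9 at 1.72 Å (bond order 0.89), C8-C7 at 1.70 Å (0.89).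

How many stages does the path have? The blind forecast that the path would run in one stage holds: the path has a single stage.

Where does the transition state lie? The transition state lies at 44% of the stretch of the path in which the bonds change. The saddle point stands at a barrier in electronic energy above the minimum at the reactant end of the path at B3LYP-D3(BJ)/def2-SVP in the gas phase that comes to 29.3 kcal/mol. Beside it stands a barrier in electronic energy above the minimum at the reactant end of the path at ωB97M-V/def2-TZVP//B3LYP-D3(BJ)/def2-SVP in the gas phase that comes to 35.4 kcal/mol. The blind forecast of 32.0 kcal/mol for the barrier in electronic energy above the minimum at the reactant end of the path at B3LYP-D3(BJ)/def2-SVP in the gas phase lies 2.7 kcal/mol over the calculated value. Now the position of the saddle point. The blind forecast that the transition state would be early does not hold: judged by how far the bond changes have come, the transition state is central.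

Do C3-C9 and C8-C7 change together or one after the other? The forecast that C3-C9 would change before C8-C7 along the path does not hold: along the path C3-C9 and C8-C7 change together. Bond by bond, C3-C9 reaches half of its change at 44% of the stretch of the path in which the bonds change, and C8-C7 reaches half of its change at 45% of that stretch.

C3-C9 and C8-C7 come up once more on the far side of the saddle point. At 49% of the stretch of the path in which the bonds change the electronic energy at B3LYP-D3(BJ)/def2-SVP in the gas phase is 29.0 kcal/mol above the minimum at the reactant end of the path, with C3-C9 at 2.16 Å (bond order 0.40), C8-C7 at 2.13 Å (0.42). At 49% of that stretch the path is not yet at its end: the energy there lies 34.2 kcal/mol above the minimum at the product end of the path. The step has a reaction energy of -5.2 kcal/mol in electronic energy between the minima at the two ends of the path at B3LYP-D3(BJ)/def2-SVP in the gas phase.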